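I begin with what sits around the reacting atoms in `C/[CH:8]=[C:6](/O)[N:1](N)[C:7](=O)O`. N1 bears an amino group and the carboxyl carbon C7, which has a carbonyl oxygen and a hydroxyl group. N1 is also bonded to C6. C6 bears a hydroxyl group and is doubly bonded to C8. C8 bears a methyl group and one hydrogen.

Now the product, `C[C@@H:8]([C:7](=O)O)/[C:6](O)=[N:1]\N`. The carboxyl group sits on C8. So C7-C8 forms and N1-C7 breaks. N1-C6 rises to a double bond. C6-C8 drops to a single bond. The reacting atoms N1, C6, C8 and C7 make a ring of four atoms at the transition state.

What would one expect from the structures alone? The forecaster reasoned that a four-membered ring with a migrating carbon should have poor orbital overlap, so it expected a high barrier. The forecaster thought the carboxyl carbon could detach toward a flat unit stabilised by its two oxygens. It reasoned that this would come before the new carbon-carbon bond had developed much. The breaking bond should therefore be further along than the forming one at the saddle point, with N1-C7 expected to be clearly stretched and C7-C8 expected to be longer still.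

Bond orders (Wiberg, IAO basis) and IAO charges are ours, at B3LYP-D3(BJ)/def2-SVP on the geometries of the RGD1 data set. The saddle point and the energies are that set's own: electronic energies at B3LYP-D3/TZVP in the gas phase, each side as the set optimised it. The set assigned the saddle point to this reaction with a trained classifier, and it reports no path followed from it at a DFT level.

How long are the two bonds? The optimised saddle point has 2.09 Å for C7-C8 and 1.51 Å for N1-C7 at the transition state. For the forming bond, the forecast of 2.15 Å for C7-C8 is 0.06 Å longer than the calculated value and counts as a hit. The breaking bond is another matter: the forecast of 1.95 Å for N1-C7 is 0.44 Å longer than the calculated value.

How far has each come? I look at bond orders and find a C7-C8 bond order of 0.40 beside an N1-C7 bond order of 0.81. As shares: C7-C8 has made 41% of its change in bond order, and N1-C7 has made 27% of its change in bond order. The blind forecast that N1-C7 would be further along than C7-C8 at the transition state has the numbers leaning against it: they put C7-C8 ahead, though not by enough on every measure for a firm call. On average the two forming and breaking bonds stand at 34% of their change in bond order at the transition state. I commit to the position: the saddle point is early.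

And the two bonds that only change order? The calculation finds an N1-C6 bond order of 1.39 at the transition state and a C6-C8 bond order of 1.18.

Now the height. The climb comes out as a barrier of 44.9 kcal/mol above the reactant. On that height, the blind forecast of 35.0 kcal/mol for the barrier lies 9.9 kcal/mol under the calculated value. Comparing the two sides gives a reaction energy of -10.7 kcal/mol. The way back then faces a 55.6 kcal/mol reverse barrier above the product.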